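Take the step `CC(=O)[C:6]#[N+:2][O-:4].O=C1C=CC(=O)N1C[CH:8]=[CH2:3]>>CC(=O)[C:6]1=[N:2][O:4][C@H:8](CN2C(=O)C=CC2=O)[CH2:3]1`: the bonds I have to make are C6-C3 and O4-C8. On the drawing, C3-C8 drops to a single bond and C6-N2 goes from a triple to a double bond. N2 carries a positive charge and O4 a negative one in the drawn reactant, and both are neutral in the product. C6, N2, O4, C8 and C3 end up as a ring of five atoms. The acetyl group stays on C6, and the imide ring hangs from C8 through its methylene link. As drawn, from left to right, this step is a 1,3-dipolar cycloaddition of a nitrile oxide to an alkene.

Now I want one number for this step in my notebook, and the questions start there. How high is the barrier? In which kind of energy is it quoted? From which starting point is it counted?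

To fix the ground rules, energies are given in electronic energy at ωB97M-V/def2-TZVP//B3LYP-D3(BJ)/def2-SVP in the gas phase and a barrier is counted from the separated molecules, unless something else is named. On that basis the step has a barrier that comes to 6.6 kcal/mol in electronic energy above the separated molecules at ωB97M-V/def2-TZVP//B3LYP-D3(BJ)/def2-SVP in the gas phase.

Next on the ladder is zero-point energy, and here the step shows a barrier that comes to 7.7 kcal/mol in electronic energy with zero-point energy above the separated molecules at ωB97M-V/def2-TZVP//B3LYP-D3(BJ)/def2-SVP in the gas phase. The next rung needs a plain word first. The enthalpy of activation is the heat content of the saddle point minus that of the starting molecules, with vibrational and thermal motion counted in. For this step the calculation finds a barrier that comes to 7.0 kcal/mol in enthalpy above the separated molecules at ωB97M-V/def2-TZVP//B3LYP-D3(BJ)/def2-SVP in the gas phase.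

Free energy comes in several versions, and the harmonic one is the plain starting point. That version shows a barrier that comes to 21.8 kcal/mol in free energy (harmonic, 1 atm) above the separated molecules at ωB97M-V/def2-TZVP//B3LYP-D3(BJ)/def2-SVP in the gas phase. Treating the low modes after Grimme, the same saddle point has a barrier that comes to 22.2 kcal/mol in free energy (low modes after Grimme, 1 atm) above the separated molecules at ωB97M-V/def2-TZVP//B3LYP-D3(BJ)/def2-SVP in the gas phase. The last switch is the standard state. The harmonic treatment then shows a barrier that comes to 19.9 kcal/mol in free energy (harmonic, 1 M) above the separated molecules at ωB97M-V/def2-TZVP//B3LYP-D3(BJ)/def2-SVP in the gas phase. With the Grimme treatment the step has a barrier that comes to 20.3 kcal/mol in free energy (low modes after Grimme, 1 M) above the separated molecules at ωB97M-V/def2-TZVP//B3LYP-D3(BJ)/def2-SVP in the gas phase.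

All of these barriers start from the separated molecules. The two partners also form a complex at the reactant end of the path, and that minimum is a starting point of its own. Counted from it, the step has a barrier that comes to 14.7 kcal/mol in electronic energy above the complex of the two partners at ωB97M-V/def2-TZVP//B3LYP-D3(BJ)/def2-SVP in the gas phase. The Grimme treatment from the same complex shows a barrier that comes to 16.1 kcal/mol in free energy (low modes after Grimme, 1 atm) above the complex of the two partners at ωB97M-V/def2-TZVP//B3LYP-D3(BJ)/def2-SVP in the gas phase. Setting the two zeros side by side, counted from the complex of the two partners the barrier in electronic energy at B3LYP-D3(BJ)/def2-SVP in the gas phase is 11.2 kcal/mol higher than counted from the separated molecules. Keep basis-set superposition in mind: with a double-zeta basis, partners that sit close use each other's basis functions, so the complex and the saddle point both come out a few kcal/mol too low relative to the separated molecules.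

What remains is where the step leads, and the path ends at the ring `CC(=O)C1=NO[C@H](CN2C(=O)C=CC2=O)C1`. The step shows a -39.6 kcal/mol reaction energy in electronic energy between the minima at the two ends of the path at B3LYP-D3(BJ)/def2-SVP in the gas phase. The calculation also finds a -48.7 kcal/mol reaction energy in electronic energy between the minima at the two ends of the path at ωB97M-V/def2-TZVP//B3LYP-D3(BJ)/def2-SVP in the gas phase.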